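Read the drawing of `COC(=O)[C:8]1=[CH:4][C@H:1]2C[C@@H](SC)[C@@H:9]1[O:5][C:6]2=O>>COC(=O)[C:8]1=[CH:9][C@H](SC)C[CH:1]=[CH:4]1.O=[C:6]=[O:5]` group by group. The ester group sits on C8, and C8 is double-bonded to C4. C9, next to C8, carries the lactone oxygen O5, and the carbon beside C9 carries the methyl thioether. C1 holds the lactone carbonyl carbon C6, the other end of the bridge.

As drawn, from left to right, this step is a retro-Diels-Alder loss of carbon dioxide from the bicyclic adduct of a 2-pyrone and an alkene.

C1-C6 and C9-O5 break, and the bridge leaves as carbon dioxide. C1-C4, C8-C9 and O5-C6 each rise to a double bond, and C4-C8 drops to a single bond. What stays behind is a six-membered ring with two double bonds, still carrying the ester group and the thioether.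

From these structures the ester should help. The forecaster reasoned that the ester on C8 would conjugate with the developing diene and would ease the transition state. Opening the bicyclic skeleton should bring the barrier down as well. For the overall energy, the forecaster argued that carbon dioxide was an exceptionally stable small molecule. It reasoned that the adduct would lie above the separated pieces. The product diene should gain from conjugation with the ester group, and opening the bicycle should add to that. Two sigma bonds turning into pi bonds should limit the gain. The forecaster concluded that the step would end below the reactant.

Time to put energies on this: energies are given in electronic energy at ωB97M-V/def2-TZVP//B3LYP-D3(BJ)/def2-SVP in the gas phase, unless something else is named, and a barrier is counted from the reactant at its lowest located minimum. For this loss of carbon dioxide, the calculation finds a 38.6 kcal/mol barrier in electronic energy above the reactant at its lowest located minimum at ωB97M-V/def2-TZVP//B3LYP-D3(BJ)/def2-SVP in the gas phase. For the height of the climb, the blind forecast of 33.0 kcal/mol for the barrier in electronic energy above the reactant at its lowest located minimum at ωB97M-V/def2-TZVP//B3LYP-D3(BJ)/def2-SVP in the gas phase came out 5.6 kcal/mol too low.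

How much does that figure depend on the method? Keeping the structures of the saddle point and of the minima on both sides as B3LYP-D3(BJ)/def2-SVP gave them, the barrier in electronic energy above the reactant at its lowest located minimum in the gas phase is 31.8 kcal/mol at B3LYP-D3(BJ)/def2-SVP, 30.7 kcal/mol at B3LYP-D3(BJ)/6-31G(d), 38.3 kcal/mol at M06-2X/6-311+G(d,p), 36.1 kcal/mol at ωB97X-D/def2-TZVP and 38.6 kcal/mol at ωB97M-V/def2-TZVP. In electronic energy in the gas phase, the change from B3LYP-D3(BJ)/def2-SVP to M06-2X/6-311+G(d,p)//B3LYP-D3(BJ)/def2-SVP raises the barrier, counted from the reactant at its lowest located minimum, by 6.5 kcal/mol. Likewise, in electronic energy in the gas phase, the change from B3LYP-D3(BJ)/def2-SVP to ωB97X-D/def2-TZVP//B3LYP-D3(BJ)/def2-SVP raises the barrier, counted from the reactant at its lowest located minimum, by 4.3 kcal/mol.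

Now to where the step leads. The step ends with a reaction energy in electronic energy between the minima at the two ends of the path at ωB97M-V/def2-TZVP//B3LYP-D3(BJ)/def2-SVP in the gas phase that comes to -8.1 kcal/mol. The geometry's own method gives a reaction energy in electronic energy between the minima at the two ends of the path at B3LYP-D3(BJ)/def2-SVP in the gas phase that comes to -11.6 kcal/mol. Next comes a reaction energy in electronic energy between the separate, relaxed molecules of the two sides at ωB97M-V/def2-TZVP//B3LYP-D3(BJ)/def2-SVP in the gas phase that comes to -1.4 kcal/mol. The blind forecast of -12.0 kcal/mol for the reaction energy in electronic energy between the separate, relaxed molecules of the two sides at ωB97M-V/def2-TZVP//B3LYP-D3(BJ)/def2-SVP in the gas phase came out 10.6 kcal/mol too low.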